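`O=c1o[c:3](C(F)(F)F)[cH:5][cH:6][cH:7]1.CO[C:2]#[CH:9]>>CO[C:2]1=[CH:9][C@@:3]2(C(F)(F)F)OC(=O)[C@@H:7]1[CH:6]=[CH:5]2`

`CO[c:3]1[cH:5][cH:6][cH:7]c(=O)[o:8]1.CO[C:2]#[CH:9]>>CO[C@@:3]12[CH:5]=[CH:6][C@@H:7](C(=O)[O:8]1)[C:2](OC)=[CH:9]2`

Read from left to right, both reactions drawn here are of one class: each is a Diels-Alder reaction of a 2-pyrone with an alkyne.

In the trifluoromethyl member and the methoxy member alike, the alkyne is methoxyacetylene, with a methoxy group on C2 and a hydrogen on C9. The other partner in each is a pyrone, a six-membered unsaturated lactone ring of five carbons and one oxygen, with its carbonyl group on a ring carbon next to that oxygen. In both pyrones C3 is the ring carbon on the other side of the ring oxygen, and C5, C6 and C7 carry one hydrogen each and lead round to the carbonyl carbon. Two bonds form: C7-C2 and C3-C9. No bond breaks as drawn. Within the pyrone, C5-C3 drops to a single bond, C7-C6 drops to a single bond and C6-C5 rises to a double bond; the triple bond C2-C9 becomes a double bond. The one group that differs stands on C3: a trifluoromethyl group in the trifluoromethyl member, a methoxy group in the methoxy member. It is attached directly to a reacting atom, the one that gains the new bond C3-C9. Each product is a bridged bicyclic lactone with C3 and C7 as bridgeheads, joined by the ester unit, the C6-C5 double bond and the C2-C9 double bond. The group from C3 stands on a bridgehead in the product.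

The geometries come from the gas phase for both media; the zero of both barriers is the separated molecules; which barrier is the lower is said only for gaps over 1.0 kcal/mol; all barriers here are electronic energies from one level, B3LYP-D3(BJ)/def2-SVP.

For the trifluoromethyl member the barrier in the gas phase is 16.8 kcal/mol, for the methoxy member it is 18.9 kcal/mol; the trifluoromethyl member's is the lower by 2.1 kcal/mol.

The trifluoromethyl member comes to a barrier of 18.6 kcal/mol in a conductor-like polarizable continuum model of acetonitrile, the methoxy member to one of 20.8 kcal/mol; the gap is 2.2 kcal/mol, and the lower barrier is the trifluoromethyl member's.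

The barriers move by +1.8 kcal/mol for the trifluoromethyl member and by +1.9 kcal/mol for the methoxy member between the gas phase and the conductor-like model of acetonitrile: the gap (the methoxy member's barrier less the trifluoromethyl member's) goes from +2.1 kcal/mol to +2.2 kcal/mol and so moves by 0.1 kcal/mol.

Across 533 counted pairs of 315 reactions in this class, the same change of medium moves a barrier by 1.2 kcal/mol in the median and a pair's gap by 0.5 kcal/mol, sizes without sign; eight of ten gaps move by 0.9 kcal/mol or less; of the 344 pairs whose gap is called in the gas phase, the order is kept in the conductor-like model of acetonitrile by 308, turned round by none and too close to call for 36; this pair is among those counted.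

Should a further pair of this class come up, carry the gap over from the gas phase to the conductor-like model of acetonitrile unchanged and allow 0.9 kcal/mol, which covers eight cases of ten; against a gap's 0.5 kcal/mol, a barrier's own median move is 1.2 kcal/mol: twice as much or more; the 0.9 kcal/mol comes from the spread of the gaps' moves and holds nothing of the error of the continuum model.

With 0.1 kcal/mol, the move of this pair's gap lies within the 0.9 kcal/mol that eight of ten keep; the trifluoromethyl member has the lower barrier in the gas phase and in the conductor-like model of acetonitrile alike: the order holds.

How often such an estimate holds was counted on some computed cases of the class; for further cases it may hold less often.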